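`Cl[C:2]1=[CH:5]CC[CH:4]=[CH:3]1.COC(=O)[C:7]#[C:9]C`

The ring in which the bonds change at the saddle point has six atoms, C5, C2, C3, C4, C9 and C7, and the reaction as drawn shows where each of them comes from: `Cl[C:2]1=[CH:5]CC[CH:4]=[CH:3]1.COC(=O)[C:7]#[C:9]C>>COC(=O)[C:7]1=[C:9](C)[C@H:4]2CC[C@@H:5]1[C:2](Cl)=[CH:3]2`.

The ring of `Cl[C:2]1=[CH:5]CC[CH:4]=[CH:3]1` carries chlorine on C2 and holds two double bonds, C5-C2 and C3-C4, with C2-C3 between them. The alkyne `C[C:9]#[C:7]C(=O)OC` has the triple bond C7-C9, with the ester group on C7 and a methyl group on C9. Two bonds form, C5-C7 and C4-C9. C2-C3 rises to a double bond. C5-C2 drops to a single bond, and so does C3-C4. C7-C9 becomes a double bond in `COC(=O)[C:7]1=[C:9](C)[C@@H:4]2[CH:3]=[C:2](Cl)[C@H:5]1CC2`, where C4 and C5 are still joined through their two methylene groups.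

As drawn, from left to right, this step is a Diels-Alder reaction with an alkyne as the dienophile. Turning an acyl group about its bond to the alkyne carbon can give more than one saddle point, and only one of them is given here, so its barrier is not shown to be the lowest; in a check of twelve reactions of ester and ketone alkynes (b3lyp-d3bj with def2-svp, three starts each, one group turned) two or three were found, the next about as high as the lowest on ten.

What is open concerns this one saddle point. How high is its barrier at the level where the structures were found, and what is the reaction energy? What shift comes with each other level?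

The saddle point and the minima on both sides were optimised at B3LYP-D3(BJ)/def2-SVP, and every other level here is a single point on those geometries. What follows is electronic energy at B3LYP-D3(BJ)/def2-SVP in the gas phase, with each barrier counted from the separated molecules, wherever nothing else is named. For this step the calculation arrives at a 14.4 kcal/mol barrier above the separated molecules, in electronic energy at B3LYP-D3(BJ)/def2-SVP in the gas phase. The reaction as a whole carries a reaction energy of -56.9 kcal/mol between the separate, relaxed molecules of the two sides, in electronic energy at B3LYP-D3(BJ)/def2-SVP in the gas phase.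

What happens when the basis set is exchanged? The next level to take is B3LYP-D3(BJ)/6-31G(d). On the same geometries the step has a 13.4 kcal/mol barrier above the separated molecules, in electronic energy at B3LYP-D3(BJ)/6-31G(d)//B3LYP-D3(BJ)/def2-SVP in the gas phase. The reaction as a whole carries a reaction energy of -56.8 kcal/mol between the separate, relaxed molecules of the two sides, in electronic energy at B3LYP-D3(BJ)/6-31G(d)//B3LYP-D3(BJ)/def2-SVP in the gas phase. From B3LYP-D3(BJ)/def2-SVP to B3LYP-D3(BJ)/6-31G(d)//B3LYP-D3(BJ)/def2-SVP the barrier, counted from the separated molecules, moves by 1.0 kcal/mol: the two values count as about the same; both barriers are in electronic energy in the gas phase.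

What stands at B3LYP/6-31G(d), which keeps the basis set of the last level? The step now has a 24.8 kcal/mol barrier above the separated molecules, in electronic energy at B3LYP/6-31G(d)//B3LYP-D3(BJ)/def2-SVP in the gas phase. Its two sides are separated by a reaction energy of -45.9 kcal/mol between the separate, relaxed molecules of the two sides, in electronic energy at B3LYP/6-31G(d)//B3LYP-D3(BJ)/def2-SVP in the gas phase. From B3LYP-D3(BJ)/def2-SVP to B3LYP/6-31G(d)//B3LYP-D3(BJ)/def2-SVP the barrier, counted from the separated molecules, rises by 10.4 kcal/mol; both barriers are in electronic energy in the gas phase.

One other functional remains, and it comes with a basis set of its own: M06-2X/6-311+G(d,p). What barrier and what reaction energy belong to this level, on those same geometries? The step has a 19.0 kcal/mol barrier above the separated molecules, in electronic energy at M06-2X/6-311+G(d,p)//B3LYP-D3(BJ)/def2-SVP in the gas phase. The reaction carries a reaction energy of -54.0 kcal/mol between the separate, relaxed molecules of the two sides, in electronic energy at M06-2X/6-311+G(d,p)//B3LYP-D3(BJ)/def2-SVP in the gas phase. From B3LYP-D3(BJ)/def2-SVP to M06-2X/6-311+G(d,p)//B3LYP-D3(BJ)/def2-SVP the barrier, counted from the separated molecules, rises by 4.6 kcal/mol; both barriers are in electronic energy in the gas phase.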